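The ring of atoms in which the bonds change can be read from the step as drawn: `C[N:8]=[N+:6]=[N-:7].CC(C)O[C:5]1=[CH:9]CCC1>>CC(C)O[C@@:5]12CCC[C@@H:9]1[N:8](C)[N:6]=[N:7]2`. As drawn, from left to right, this step is a 1,3-dipolar cycloaddition of an azide to an alkene. The azide chain runs from N8, which carries the methyl group, through N6 to N7. The alkene is the C9-C5 double bond of a five-membered carbon ring, and C5 also carries the isopropoxy group through its oxygen. At the saddle point the reacting atoms N8, N6, N7, C5 and C9 form a ring of five atoms. N8-C9 is a new bond, and N7-C5 is a new bond. C9-C5 drops to a single bond, and N8-N6 drops to a single bond.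

On which level do these structures rest? The saddle point and the minima on both sides were optimised at B3LYP-D3(BJ)/def2-SVP in the gas phase. Every other level here is a single point on those geometries. What happens to the barrier when only the level changes? How high does it stand at each one? And what of the reaction energy? For the numbers that now enter, here the level is B3LYP-D3(BJ)/def2-SVP in the gas phase, energies are told in electronic energy and a barrier is measured from the separated molecules, save where something else is named.

How far does each other level stand from the geometry's own? Two levels share one basis set, and they come first. Going from B3LYP-D3(BJ)/def2-SVP to B3LYP/6-31G(d)//B3LYP-D3(BJ)/def2-SVP, in electronic energy in the gas phase, raises the barrier, counted from the separated molecules, by 7.5 kcal/mol. The partner in that pair is next. Going from B3LYP-D3(BJ)/def2-SVP to B3LYP-D3(BJ)/6-31G(d)//B3LYP-D3(BJ)/def2-SVP, in electronic energy in the gas phase, moves the barrier, counted from the separated molecules, by 0.6 kcal/mol: the two values count as about the same. Then come two levels of one functional, each with its own basis set. Going from B3LYP-D3(BJ)/def2-SVP to M06-2X/6-311+G(d,p)//B3LYP-D3(BJ)/def2-SVP, in electronic energy in the gas phase, raises the barrier, counted from the separated molecules, by 5.8 kcal/mol. Its partner with the other basis set is next. Going from B3LYP-D3(BJ)/def2-SVP to M06-2X/def2-TZVP//B3LYP-D3(BJ)/def2-SVP, in electronic energy in the gas phase, raises the barrier, counted from the separated molecules, by 9.9 kcal/mol. One level remains, with a functional of its own. Going from B3LYP-D3(BJ)/def2-SVP to ωB97X-D/def2-TZVP//B3LYP-D3(BJ)/def2-SVP, in electronic energy in the gas phase, raises the barrier, counted from the separated molecules, by 9.3 kcal/mol.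

With the shifts told, how high is the barrier itself, level by level? Keeping the structures of the saddle point and of the minima on both sides as B3LYP-D3(BJ)/def2-SVP gave them, the barrier in electronic energy above the separated molecules in the gas phase is 16.2 kcal/mol at B3LYP-D3(BJ)/def2-SVP, 23.7 kcal/mol at B3LYP/6-31G(d), 15.6 kcal/mol at B3LYP-D3(BJ)/6-31G(d), 22.0 kcal/mol at M06-2X/6-311+G(d,p), 26.1 kcal/mol at M06-2X/def2-TZVP and 25.5 kcal/mol at ωB97X-D/def2-TZVP.

Now the reaction energies, in the same order of levels, with the geometry's own level at the head. First stands a reaction energy of -31.0 kcal/mol between the separate, relaxed molecules of the two sides, in electronic energy at B3LYP-D3(BJ)/def2-SVP in the gas phase. Next stands a reaction energy of -23.5 kcal/mol between the separate, relaxed molecules of the two sides, in electronic energy at B3LYP/6-31G(d)//B3LYP-D3(BJ)/def2-SVP in the gas phase. The partner in that pair has a reaction energy of -31.8 kcal/mol between the separate, relaxed molecules of the two sides, in electronic energy at B3LYP-D3(BJ)/6-31G(d)//B3LYP-D3(BJ)/def2-SVP in the gas phase. The following entry is a reaction energy of -34.6 kcal/mol between the separate, relaxed molecules of the two sides, in electronic energy at M06-2X/6-311+G(d,p)//B3LYP-D3(BJ)/def2-SVP in the gas phase. After it the calculation has a reaction energy of -29.8 kcal/mol between the separate, relaxed molecules of the two sides, in electronic energy at M06-2X/def2-TZVP//B3LYP-D3(BJ)/def2-SVP in the gas phase. The list closes with a reaction energy of -30.3 kcal/mol between the separate, relaxed molecules of the two sides, in electronic energy at ωB97X-D/def2-TZVP//B3LYP-D3(BJ)/def2-SVP in the gas phase.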